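The groups at the reacting atoms can be read straight off the drawing: `C[C:7]1=[CH:10][CH:1]=[C:3](C(=O)C(F)(F)F)[CH2:6][CH2:13]1.N#C/[CH:5]=[CH:11]/C#N>>C[c:7]1[cH:10][cH:1][c:3](C(=O)C(F)(F)F)[cH:6][cH:13]1.N#C[CH2:5][CH2:11]C#N`. As drawn, from left to right, this step is a transfer of two hydrogens from a dihydroarene to an alkene, drawn as one step.

The dihydroarene `C[C:7]1=[CH:10][CH:1]=[C:3](C(=O)C(F)(F)F)[CH2:6][CH2:13]1` is a six-membered carbon ring with two neighbouring ring methylene groups, C6 and C13. C6 carries H6 and one other hydrogen; C13 carries H13 and one other hydrogen. Next to C6 stands C3, the ring carbon that bears the trifluoroacetyl group, and next to C13 stands C7, the ring carbon that bears the methyl group. The remaining ring atoms, C10 and C1, each bear one hydrogen. C7 is doubly bonded to C10, C3 is doubly bonded to C1, and the single bond C10-C1 links these two double bonds.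

The alkene `N#C/[CH:5]=[CH:11]/C#N` has one double bond, C5-C11. Each of its two carbons bears one hydrogen and one cyano group, and the two cyano groups are trans to each other.

In the ring, H6-C6 breaks and C13-H13 breaks. On the alkene, H6-C5 forms and H13-C11 forms, and C5-C11 drops to a single bond. C6 and C13 are adjacent, and so are C5 and C11, so the two hydrogens leave neighbouring carbons and arrive on neighbouring carbons.

New in `C[c:7]1[cH:10][cH:1][c:3](C(=O)C(F)(F)F)[cH:6][cH:13]1` is the benzene ring, in which C6 and C13 each bear one hydrogen. New in `N#C[CH2:5][CH2:11]C#N` is the saturated chain, in which C5 and C11 are each a methylene carbon bearing a cyano group.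

Measured from the separated molecules, the two barriers share one level, B3LYP-D3(BJ)/def2-SVP, which also gave geometries and harmonic frequencies; each gas counts as ideal, 1 atm, 298.15 K; in this class two molecules meet at the saddle point. To the electronic barrier are added the changes in zero-point energy and thermal enthalpy and the entropy term, which is minus the temperature times the change in entropy. The electronic barrier of this step, 20.8 kcal/mol, becomes 29.4 kcal/mol in free energy: the correction amounts to +8.6 kcal/mol. Two molecules become one unit at the saddle point, so free motion turns into vibration: the entropy term alone comes to +12.4 kcal/mol. 50 of this class's steps give a median correction of +8.7 kcal/mol; their middle four fifths span +8.4 kcal/mol to +9.8 kcal/mol; the step told here lies inside that range. Adding 8.7 kcal/mol to the electronic barrier of each of these steps gave the one in free energy to within 1.1 kcal/mol in at least four cases in five: the margin to keep. The rule's answer for this step is 29.5 kcal/mol, the calculated barrier 29.4 kcal/mol; they part by 0.1 kcal/mol: inside the margin. With the geometries unchanged, a better level, ωB97M-V/def2-TZVP, gives this step an electronic barrier of 30.9 kcal/mol.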